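Notes on what sits at the reacting atoms in `O=[S:5]1(=O)[CH2:1][CH:8]=[CH:10][CH:6]=[C:2](c2ccco2)[CH2:9]1>>O=[S:5]=O.c1coc([C:2](/[CH:6]=[CH:10]\[CH:8]=[CH2:1])=[CH2:9])c1`: S5 carries two oxo oxygens and is flanked by two methylene carbons, C1 and C9. The step drawn here, read from left to right, is a cheletropic loss of sulfur dioxide from a 2,7-dihydrothiepine 1,1-dioxide to a hexa-1,3,5-triene whose middle double bond is cis along the chain. The reactant is a seven-membered ring of one sulfur and six carbons, with two carbon-carbon double bonds joined through a single bond. C1 is attached to C8, one end of the double bond C8-C10. C9 is attached to C2, one end of the double bond C6-C2, and C2 also bears the furyl group, a furan ring attached through its carbon next to oxygen. Two bonds break, C1-S5 and C9-S5, and S5 departs with its two oxygens as sulfur dioxide, `O=S=O`. C1-C8 rises to a double bond, C10-C6 rises to a double bond, and C2-C9 rises to a double bond. C8-C10 drops to a single bond, and C6-C2 drops to a single bond. New in the open chain `[CH2:1]=[CH:8]/[CH:10]=[CH:6]\[C:2](=[CH2:9])c1ccco1` are its two methylene ends, C1 and C9, each bound to carbon alone. Geometries from B3LYP-D3(BJ)/def2-SVP; on them electronic energies in the gas phase, barriers from the reactant at its lowest located minimum. The barrier of this step: 19.6 kcal/mol at B3LYP-D3(BJ)/def2-SVP; 36.7 kcal/mol at ωB97M-V/def2-TZVP; the move, +17.1 kcal/mol. In its class 137 steps are computed alike, median move +16.9 kcal/mol; eight of ten of those steps lie between +16.2 kcal/mol and +17.3 kcal/mol: this step lies inside that span. What carries over to a next step computed alike is the barrier at B3LYP-D3(BJ)/def2-SVP plus the class's median, with an allowance of 0.7 kcal/mol, as an estimate of the barrier at ωB97M-V/def2-TZVP: among the steps counted the allowance covered eight of ten or more. With no median added, this step's two barriers, 19.6 kcal/mol and 36.7 kcal/mol, are 17.1 kcal/mol apart; the sum with the median, 36.5 kcal/mol, is 0.2 kcal/mol off, within the allowance. The 137 steps counted include this step.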